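Look first at what surrounds the reacting atoms in `c1c(NC(c2cnc(N(C[CH:6]=[CH2:3])C(=O)NCC)[c:2]c2Oc2ccccc2)=O)cccc1>>c1ccc(cc1)NC(c1cnc2N(C(NCC)=O)C[CH:6][CH2:3][c:2]2c1Oc1ccccc1)=O`. You can see that C2 is a ring carbon of a pyridine. One of its neighbours carries the phenoxy group, and the other carries the nitrogen of the urea. That nitrogen also holds the allyl group, whose alkene carbons are C6 and C3, with C3 as the terminal methylene.

Which bonds change? C3-C2 forms, and C3-C6 becomes single, which leaves the radical on C6 in the product. The drawing shows a six-membered ring closure by an aryl radical onto an allyl group.

What would you expect from these structures? The forecaster reasoned that a very reactive, unstabilised radical would gain a strong sigma bond at the cost of a pi bond. It concluded that the transition state should be early and the forming bond should be long there. The forecaster argued that the tether would add to the small barrier of a simple addition. Bringing C3 over the radical orbital should twist the urea nitrogen out of conjugation with the ring. Freezing the allyl rotors should add a further entropic penalty in free energy.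

Now, how far apart are the two reacting carbons? The optimised structure has C3-C2 of length 2.27 Å in the transition state, beside C3-C6 of length 1.35 Å in the transition structure. The guess of 2.32 Å for C3-C2 ended up 0.05 Å too long. For the alkene bond, compare C3-C6 at 1.32 Å at the path's reactant end and C3-C6 at 1.48 Å at the product end of the path. The new ring bond comes out as C3-C2 at 1.50 Å at the path's product end.

What is the barrier? One convention comes before any energy: energies are gas-phase free energy (low modes treated after Grimme, 298 K, 1 atm), measured from the reactant-side minimum. Behind both energies and geometries stands a neural network potential named OrbMol v2. The calculation arrives at a barrier that comes to 8.5 kcal/mol. The blind forecast of 8.5 kcal/mol for the barrier turned out right to the printed digit. Finally, the step has a -33.2 kcal/mol reaction energy between the two end minima. One starting conformer lies behind the barrier. The potential was built to copy ωB97M-V in def2-TZVPD.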